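Bonds to make and break in `C[C:9]([O:1][C@H:6](c1ccco1)[CH:7]=[CH2:2])=[NH:3]>>C[C:9](=[O:1])[NH:3][CH2:2]/[CH:7]=[CH:6]/c1ccco1`: N3-C2 has to form, O1-C6 has to break. Reading the left side: C9 carries a methyl group, a single bond to O1 and a double bond to N3. O1 is tied to C6, and C6 carries the furan ring and C7, which is double-bonded to the end carbon C2. On the right side, C9-O1 rises to a double bond and N3-C9 drops to a single bond. In the chain, C6-C7 rises to a double bond and C7-C2 drops to a single bond. The chain has oxygen at C6 on the left and nitrogen at C2 on the right.

As drawn, from left to right, this step is a [3,3]-sigmatropic rearrangement of an allylic imidate to an amide (the Overman type).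

The saddle point and the minima on both sides were optimised at B3LYP-D3(BJ)/def2-SVP. At that saddle point the reacting atoms form a ring of six atoms, a chair. Every other level in these notes is a single point on those geometries. Open questions: how high is the barrier at the geometry's own level, what does each other level give, and how far does each number stand from the first one?

One convention for these notes: unless the sentence names something else, read every energy as electronic energy at B3LYP-D3(BJ)/def2-SVP in the gas phase and every barrier as measured from the reactant at its lowest located minimum.

The geometry's own level puts the saddle point at a 30.7 kcal/mol barrier in electronic energy above the reactant at its lowest located minimum at B3LYP-D3(BJ)/def2-SVP in the gas phase. Swapping the basis set and keeping the functional gives a 29.5 kcal/mol barrier in electronic energy above the reactant at its lowest located minimum at B3LYP-D3(BJ)/6-31G(d)//B3LYP-D3(BJ)/def2-SVP in the gas phase. Going back to the original basis set with another functional, the calculation on those geometries has a 34.8 kcal/mol barrier in electronic energy above the reactant at its lowest located minimum at PBE0-D3(BJ)/def2-SVP//B3LYP-D3(BJ)/def2-SVP in the gas phase. The next level in the notes has a 38.9 kcal/mol barrier in electronic energy above the reactant at its lowest located minimum at M06-2X/6-311+G(d,p)//B3LYP-D3(BJ)/def2-SVP in the gas phase. Last on the list stands a 37.6 kcal/mol barrier in electronic energy above the reactant at its lowest located minimum at ωB97M-V/def2-TZVP//B3LYP-D3(BJ)/def2-SVP in the gas phase.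

Now the product end of the path, in the same order. The geometry's own level has a reaction energy that comes to -26.6 kcal/mol in electronic energy between the reactant and the product, each at its lowest located minimum at B3LYP-D3(BJ)/def2-SVP in the gas phase. The swapped basis set gives a reaction energy that comes to -25.1 kcal/mol in electronic energy between the reactant and the product, each at its lowest located minimum at B3LYP-D3(BJ)/6-31G(d)//B3LYP-D3(BJ)/def2-SVP in the gas phase. The second functional brings a reaction energy that comes to -28.1 kcal/mol in electronic energy between the reactant and the product, each at its lowest located minimum at PBE0-D3(BJ)/def2-SVP//B3LYP-D3(BJ)/def2-SVP in the gas phase. Next comes a reaction energy that comes to -22.3 kcal/mol in electronic energy between the reactant and the product, each at its lowest located minimum at M06-2X/6-311+G(d,p)//B3LYP-D3(BJ)/def2-SVP in the gas phase. The list closes with a reaction energy that comes to -21.5 kcal/mol in electronic energy between the reactant and the product, each at its lowest located minimum at ωB97M-V/def2-TZVP//B3LYP-D3(BJ)/def2-SVP in the gas phase.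

How far does each barrier stand from the geometry's own level? For the swapped basis set, set against B3LYP-D3(BJ)/def2-SVP, B3LYP-D3(BJ)/6-31G(d)//B3LYP-D3(BJ)/def2-SVP lowers the barrier, counted from the reactant at its lowest located minimum, by 1.2 kcal/mol; both barriers are in electronic energy in the gas phase. For the second functional, set against B3LYP-D3(BJ)/def2-SVP, PBE0-D3(BJ)/def2-SVP//B3LYP-D3(BJ)/def2-SVP raises the barrier, counted from the reactant at its lowest located minimum, by 4.1 kcal/mol; both barriers are in electronic energy in the gas phase. Next in the same order, set against B3LYP-D3(BJ)/def2-SVP, M06-2X/6-311+G(d,p)//B3LYP-D3(BJ)/def2-SVP raises the barrier, counted from the reactant at its lowest located minimum, by 8.2 kcal/mol; both barriers are in electronic energy in the gas phase. And for the last entry, set against B3LYP-D3(BJ)/def2-SVP, ωB97M-V/def2-TZVP//B3LYP-D3(BJ)/def2-SVP raises the barrier, counted from the reactant at its lowest located minimum, by 6.9 kcal/mol; both barriers are in electronic energy in the gas phase.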